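A: Start with the ethyl member as drawn, `CC[C@@]1(C(=O)OC)C[C@@:7]2(C)[N:9]=[N:3][C@@H:5]1[N:6]=[N:2]2>>CC[C@@]1(C(=O)OC)C[C:7](C)=[N:9][N:3]=[CH:5]1.[N:6]#[N:2]`. C5 carries one hydrogen and C7 carries a methyl group. The ring carbon bonded to C5 holds the ester group and the ethyl group, and a methylene links that same carbon to C7.

B: And the partner?

A: Here it is: `COC(=O)[C@@]1(CO)C[C@:7]2(C)[N:9]=[N:3][C@H:5]1[N:6]=[N:2]2`. The skeleton is the same, with hydroxymethyl in place of ethyl. The changed group stands on the carbon next to the reacting atom C5, and that carbon keeps all its drawn bonds.

B: What must happen in the step?

A: C7-N2 and N6-C5 break, and N2 and N6 leave as a nitrogen molecule. C7-N9 and C5-N3 rise to double bonds and N2-N6 to a triple bond, while N3-N9 drops to a single bond.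

B: Then three questions. What does the swap do to the barrier? Does it alter N6-C5, the breaking bond at C5? Does it reach C7-N2, at the other end of the bridge?

A: The barrier comes first. The level is ωB97M-V/def2-TZVP//B3LYP-D3(BJ)/def2-SVP in the gas phase and the energies are given in electronic energy, unless something else is named; a barrier is counted from the reactant at its lowest located minimum. The calculation finds that the barrier in electronic energy above the reactant at its lowest located minimum at ωB97M-V/def2-TZVP//B3LYP-D3(BJ)/def2-SVP in the gas phase of the hydroxymethyl member lies 1.1 kcal/mol below that of the ethyl member.

B: Now the transition states, one member at a time. How do the two breaking bonds compare?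

A: By bond order is meant the Wiberg bond order in the IAO basis, at B3LYP-D3(BJ)/def2-SVP. C7-N2 at the transition state of the ethyl member, 1.83 Å, and N6-C5, 1.80 Å, are about the same, and C7-N2 and N6-C5 are about equally far along at the transition state of the ethyl member. N6-C5 at the transition state of the hydroxymethyl member, 1.78 Å, is shorter than C7-N2, 1.83 Å. At the transition state of the hydroxymethyl member, C7-N2 and N6-C5 are about equally far along.

B: And set side by side, bond against bond?

A: In the optimised structures, the two members are about the same in the C7-N2 distance, the N6-C5 distance, the mean share of their change in bond order that the two breaking bonds have made and the synchronicity, all at the transition state. As for the place on the path, the transition state is central in both members.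

B: Where does the step end, with the nitrogen molecule gone?

A: The reaction energy in electronic energy between the separate, relaxed molecules of the two sides at ωB97M-V/def2-TZVP//B3LYP-D3(BJ)/def2-SVP in the gas phase for the ethyl member, -36.4 kcal/mol, is higher than that for the hydroxymethyl member, -37.5 kcal/mol.

B: What of the barriers from the method that produced the geometries?

A: The barrier in electronic energy above the reactant at its lowest located minimum at B3LYP-D3(BJ)/def2-SVP in the gas phase for the ethyl member, 9.4 kcal/mol, and that for the hydroxymethyl member, 8.8 kcal/mol, are about the same.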